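How high is the barrier for this amide to turn? Let us read the drawing before we touch any energy.

`C1(N(Cc2c(cc[cH:3][c:7]2[NH:2][C:5](=[O:4])[c:9]2[n:8]cccc2)F)C(c2c1cccc2)=O)=[O:1]`

Both energies and geometries were produced by a neural network potential named OrbMol v2. Look at the middle of the molecule, where N2 carries H2 and the aromatic carbon C7, while C5 carries O4 and the pyridine carbon C9. The step is a rotation about the bond from carbon to nitrogen in an N-aryl amide. The pyridine nitrogen N8 sits directly beside C9. C7 belongs to a benzene ring that also bears a fluorine, and the carbon beside C7 holds a methylene group leading to the nitrogen of a phthalimide, whose carbonyl oxygen is O1. Both N8 and O1 can meet H2, one from each end of the molecule.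

The drawing leaves several things open. Which atom faces O4 at each end of the motion? How far does C5-N2 stretch along the way, and do the bonds at N2 stay in a common plane? Does H2 trade N8 for O1? Do the rings stay still?

Begin with the placing of the atoms. C7 and H2 trade places: C7 is on the side of O4 before the turn, H2 after the turn. The torsion angle O4-C5-N2-C7 is about 0° before the turn, -63° in the transition structure and about -160° after the turn. The torsion O4-C5-N2-H2 reads 67° at the saddle point, against about 180° before the turn and about -5° after the turn. At the saddle point C7 and H2 straddle the carbonyl plane and lean toward O4.

Now look at the bonds around the turning centre. At the transition state C5-N2 comes to 1.43 Å; it is 1.35 Å before the turn and 1.37 Å after the turn. The angle sum at N2 goes from 360° before the turn to about 340° at the saddle and to 356° after the turn. C5-O4 measures 1.20 Å in the transition structure, against 1.22 Å before the turn and 1.21 Å after the turn. C5-C9 passes from 1.51 Å before the turn to 1.50 Å at the transition state and to 1.51 Å after the turn.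

Next, follow H2 and its partners. Before the turn the distance H2···N8 is 2.2 Å, at the transition state 3.5 Å, after the turn 4.1 Å. The distance H2···O1 is 3.3 Å before the turn, 2.1 Å at the transition state and 2.4 Å after the turn.

The rings take part as well. A turn about C5-C9 comes with the motion. At the transition state the tilt about N2-C7, counted from flat, comes to about 60°; it is about 85° before the turn and about 70° after the turn.

The potential was trained to match ωB97M-V in def2-TZVPD. Now we can answer your question. The scale is gas-phase electronic energy, from the starting form. The molecule makes a climb of 19.2 kcal/mol to the saddle point. The path was followed from a single initial conformer. The second minimum sits 8.2 kcal/mol above the first, which leaves a return barrier of 11.0 kcal/mol. Just one of the two ways over the top was calculated.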